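`C[S@@:3](=[O:8])[S:4][CH:7](CC#N)CC#N`

Start with the three bonds H7-O8, H7-C7 and S4-S3, made and broken in this reaction: `C[S@@:3](=[O:8])[S:4][CH:7](CC#N)CC#N>>C[S:3][OH:8].N#CC[C:7](CC#N)=[S:4]`. The step drawn here, read from left to right, is a syn elimination of a thiosulfinate over five centres, giving a thiocarbonyl compound and a sulfenic acid. What is the reactant, then? Look at `C[S@@:3](=[O:8])[S:4][CH:7](CC#N)CC#N`. S3 carries a methyl group, a double bond to O8 and a single bond to S4, and you see it drawn with a defined configuration. S4 links S3 to C7. What sits on C7? You find H7 there, and two methylene groups, each ending in a cyano group. Which of the three bonds is made and which are broken? H7-O8 forms, while H7-C7 and S4-S3 break. At the saddle point the reacting atoms H7, C7, S4, S3 and O8 form a ring of five atoms. And what do you have at the end? Two molecules. In the sulfenic acid `C[S:3][OH:8]`, O8 now bears the former H7, and S3-O8 drops to a single bond. In the thiocarbonyl compound `N#CC[C:7](=[S:4])CC#N`, C7-S4 rises to a double bond, and C7 now bears no hydrogen. Harmonic frequencies, geometries and energies all come from B3LYP-D3(BJ)/def2-SVP, gas phase; both barriers are heights above the reactant at its lowest located minimum; throughout this class one molecule passes through the saddle point. At absolute zero the vibrations still hold energy, the zero-point energy; its change up to the saddle point corrects the electronic barrier. This step's barrier goes from 15.7 kcal/mol in electronic energy to 11.9 kcal/mol with zero-point energy: by -3.8 kcal/mol. 96 steps counted for the class: a median correction of -3.5 kcal/mol, four in five between -3.9 kcal/mol and -3.3 kcal/mol; this step's correction lies inside that range. With only the electronic barrier of a further step in hand: take off 3.5 kcal/mol, keep 0.4 kcal/mol as margin; at least four of five counted steps lay inside. The rule's answer for this step is 12.2 kcal/mol, the calculated barrier 11.9 kcal/mol; they part by 0.3 kcal/mol: inside the margin. Oxidised sulfur needs a larger basis than def2-SVP. On the same geometries the more reliable ωB97M-V/def2-TZVP gives this step an electronic barrier of 26.0 kcal/mol.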